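Which bonds are made and which are lost in the step `Cl[C:3]([CH:9]=[CH2:1])=[CH2:2].O=C1C=C(Br)C(=O)[CH:8]=[CH:7]1>>O=C1C=C(Br)C(=O)[C@@H:8]2[CH2:2][C:3](Cl)=[CH:9][CH2:1][C@H:7]12`, and between which labelled atoms? The step drawn here, read from left to right, is a Diels-Alder reaction.

Chlorine sits on C3, an inner carbon of the open chain C2, C3, C9, C1, and C9 beside it bears one hydrogen. The two ends of that chain, C1 and C2, are methylene ends. On the other side of the arrow's left half, C7 and C8 each bear one hydrogen, and each is bonded to a ring carbonyl carbon. Bromine sits on the ring carbon next to the carbonyl carbon that is bonded to C8. The first molecule is a chlorinated open-chain diene, with C3-C2 and C1-C9 as its double bonds. The second is a bromoquinone, a six-membered ring with two ketone groups, and C7-C8 is the double bond that reacts.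

The product is one molecule of two fused six-membered rings that share C7-C8. C1-C7 forms and C2-C8 forms, closing the new ring C1, C7, C8, C2, C3, C9. C3-C2 and C1-C9 each drop to a single bond, C3-C9 rises to a double bond, and C7-C8 drops to a single bond. C1 and C2 are now ring methylene carbons. C7 and C8 are drawn as stereocentres, each with one hydrogen, and the chlorine-bearing C3 is a ring alkene carbon.

The energies are electronic, in the gas phase; by reaction energy is meant the difference between the separate, relaxed molecules of the two sides; both levels are run on one set of geometries, from B3LYP-D3(BJ)/def2-SVP. For this step the calculation gives a reaction energy of -43.3 kcal/mol at M06-2X/def2-TZVP and of -45.8 kcal/mol at ωB97M-V/def2-TZVP: a shift of -2.5 kcal/mol. Within the class, over 4,069 counted steps, the same change of level shifts the reaction energy by -2.7 kcal/mol in the median, by -4.1 kcal/mol to -1.8 kcal/mol in eight of ten; this step is among those counted and lies inside that span. On a further step of the class, the class's rule gives that step's reaction energy at ωB97M-V/def2-TZVP as the one at M06-2X/def2-TZVP less 2.7 kcal/mol, usually to within 1.4 kcal/mol, that span's farthest reach from its median; such a margin covers the move from one level to the other and says nothing of the error left at the second. For this step the rule yields -43.3 kcal/mol less 2.7 kcal/mol, that is -46.0 kcal/mol, against -45.8 kcal/mol at ωB97M-V/def2-TZVP, a gap of 0.2 kcal/mol, inside the margin.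

How often such an estimate holds was counted on some computed cases of the class; for further cases it may hold less often.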